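Which bonds change between the labelled atoms in the step `Cl[C:2]1=[CH:1]CC[CH:5]=[CH:6]1.COC(=O)[CH:7]=[CH2:4]>>COC(=O)[C@H:7]1[C@@H:1]2CC[C@@H:5]([CH:6]=[C:2]2Cl)[CH2:4]1`, and how high is its barrier? As drawn, from left to right, this step is a Diels-Alder reaction.

Two bonds have to be made, C1-C7 and C5-C4, and none is broken outright; the remaining changes are changes of bond order. The diene `Cl[C:2]1=[CH:1]CC[CH:5]=[CH:6]1` is a six-membered carbon ring, drawn with double bonds at C1-C2 and C6-C5, and these two are joined through the single bond C2-C6. The two remaining ring atoms are methylene groups, and they link C1 to C5. C2 carries the chlorine, while C1, C5 and C6 carry one hydrogen each. The partner `[CH2:4]=[CH:7]C(=O)OC` is methyl acrylate. Its double bond is C7-C4: C7 carries the ester group and one hydrogen, and C4 is a methylene end.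

The ends of the diene, C1 and C5, are the atoms that take up the new bonds. C1 bonds to C7, the carbon with the ester group, and C5 bonds to C4. In the same step C1-C2, C6-C5 and C7-C4 each drop to a single bond, and C2-C6 rises to a double bond. At the saddle point the reacting atoms C1, C2, C6, C5, C4 and C7 form a ring of six atoms, and the transition state is endo, with the ester carbonyl group s-cis to the C7-C4 double bond.

The product `COC(=O)[C@@H:7]1[CH2:4][C@@H:5]2[CH:6]=[C:2](Cl)[C@H:1]1CC2` is bicyclic: C1 and C5 are now bridgeheads, linked by three two-carbon bridges, with the chlorine on the new double bond and the ester group on C7. C1, C5 and C7 are drawn as defined stereocentres.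

Counted from the separated molecules: electronic energies, gas phase, geometries from B3LYP-D3(BJ)/def2-SVP throughout. 8.9 kcal/mol at B3LYP-D3(BJ)/def2-SVP, 16.8 kcal/mol at ωB97M-V/def2-TZVP: this step's barrier moves by +7.9 kcal/mol between the two. Eight of ten of the 3,831 steps of its class computed alike show a move between +4.2 kcal/mol and +8.0 kcal/mol, with a median of +6.7 kcal/mol: this step lies inside that span. The barrier at B3LYP-D3(BJ)/def2-SVP with the class's median added came within 2.5 kcal/mol of the barrier at ωB97M-V/def2-TZVP in eight of ten or more of these steps: allow for as much on a next step of the class. Held against this step: the sum, 15.6 kcal/mol, lies 1.2 kcal/mol from the barrier at ωB97M-V/def2-TZVP, 16.8 kcal/mol: inside the allowance.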